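Note to self on this ketene. What the two channels share: one reactant, `[CH3:4][CH:9]([CH:7]=[C:2]=O)[C:8](N)=O`. C2 bears the oxygen and is double-bonded to C7, C7 is bonded to C9, and C9 bears two groups: a methyl group with carbon C4 and an amide group with carbon C8. In both channels C2-C7 drops to a single bond. In both, the reacting atoms form a ring of four atoms at the transition state, and each product is one molecule.

The fork lies in which group on C9 loses its bond there, and in what forms in its place.

Channel 1 is `NC(=O)[CH:9]([CH:7]=[C:2]=O)[CH3:4]>>NC(=O)/[CH:9]=[CH:7]/[C:2](=O)[CH3:4]`. C4-C9 breaks and C4-C2 forms, and C9-C7 rises to a double bond. The product is `[CH3:4][C:2](=O)/[CH:7]=[CH:9]/C(N)=O`: the methyl group is bonded to C2, which is now a ketone carbon, and the amide group is bonded to one carbon of the new double bond.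

Channel 2 is `C[CH:9]([C:8](N)=O)[CH:7]=[C:2]=O>>C[CH:9]1[C:2](=O)[CH:7]1[C:8](N)=O`. This time the amide group is the one involved: C9-C8 breaks, while two bonds form, C8-C7 and C9-C2. The product is `C[CH:9]1[C:2](=O)[CH:7]1[C:8](N)=O`, in which C9, C2 and C7 make a ring of three carbons. The ketone carbon C2 is in that ring, the amide group is on C7, and the methyl group stays on C9.

Terms for these notes: by bond order is meant the Wiberg bond order in the IAO basis, by charge the IAO charge, at B3LYP-D3(BJ)/def2-SVP on the data set's geometries. The open questions are plain enough. How far has each channel come at its saddle point? How high is each barrier? What sets the two transition states apart?

Channel 1 has the pair of bonds on C4 to watch. In the calculation, the two forming and breaking bonds have made 52% of their change in bond order on average at the transition state of channel 1. Channel 2 has three to watch, around C9, C8, C7 and C2. Here the three forming and breaking bonds have made 57% of their change in bond order on average at the transition state of channel 2.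

Now the energies. Barriers are counted from the reactant as the data set optimised it on its own; unless something else is named they are given in electronic energy, in the gas phase, at B3LYP-D3/TZVP. The energies are the RGD1 data set's own, at B3LYP-D3/TZVP; the set assigned each saddle point to its reaction with a trained classifier and reports no path followed from any of them at a DFT level; bond orders and charges are ours, at B3LYP-D3(BJ)/def2-SVP on the data set's geometries. Setting the two barriers side by side, going from channel 1 to channel 2 raises the barrier in electronic energy at B3LYP-D3/TZVP in the gas phase (above the reactant as the data set optimised it on its own) by 10.8 kcal/mol, from 79.0 kcal/mol to 89.8 kcal/mol. No winner is named among these channels: the data set holds further channels from this reactant that are not told here.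

What about the two products, the ketone with its double bond and the three-membered ring? For these, the reaction energy in electronic energy at B3LYP-D3/TZVP in the gas phase (between the molecules of the two sides, each as the data set optimised it on its own) on channel 1, -6.6 kcal/mol, is lower than that on channel 2, 20.1 kcal/mol.

Back to the saddle points, one question at a time. Where does each stand between its reactant and its product? The transition state is central in both channels. How evenly is the change shared among the bonds of each? The synchronicity at the transition state of channel 1, 0.82, and that at the transition state of channel 2, 0.81, are about the same.

Inside channel 2 there are three bonds to rank, two forming and one breaking. Take the two new bonds against each other: C9-C2 is further along than C8-C7 at the transition state of channel 2. Now C9-C2 against the breaking C9-C8: at the transition state of channel 2, C9-C2 is further along than C9-C8. And the remaining pair, C8-C7 and C9-C8: at the transition state of channel 2, C9-C8 is less advanced than C8-C7.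

Then the charges, which can be set across the channels. C2 is the ketone carbon in both products: channel 1 shows a charge of 0.39 e on C2 at the transition state of channel 1, beside a charge of 0.37 e on C2 at the transition state of channel 2. C9 is the carbon that loses a group in both: channel 1 shows a charge of -0.04 e on C9 at the transition state of channel 1, beside a charge of -0.12 e on C9 at the transition state of channel 2. The carbon that changes partner is a different atom in each channel: channel 1 has a charge of -0.52 e on C4 at the transition state of channel 1, and channel 2 has a charge of 0.43 e on C8 at the transition state of channel 2.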